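On seeing the two structures the forecaster thought of a single four-centre event. Let us draw what it was looking at. Partner A is `C=C[C:8](=O)[NH:2]N`, which bears N2 and C8, and partner B is `[CH2:3]=[C:7]=[NH:9]`, which bears C3, C7 and N9. In partner A the carbonyl carbon C8 is bonded to N2 and carries the vinyl group, and N2 also bears a terminal amino nitrogen. In partner B the central carbon C7 is doubly bonded to both C3 and N9. Two bonds form, C3-C8 and N2-C7, and one breaks, N2-C8. C3-C7 drops to a single bond. The atoms N2, C7, C3 and C8 make up the ring at the transition state, and C7-N9 stands outside it.

Now we follow the forecaster's line of thought. The forecaster expected the attack of N2 on C7 to lead. It reasoned that N2 should be a good donor and that C7 should accept it readily, though it was probably mistaken about N2, an amide nitrogen that donates only weakly because its lone pair is delocalised into the carbonyl group. Negative charge should then build on N9 and C3, and that charge on C3 should drive the attack on C8. The forecaster pictured N2-C8 giving way once C8 had gone tetrahedral. The forecaster expected N2-C7 to be fairly short at the transition state and C3-C8 to be still long. It argued that the cyclic arrangement would have to be paid for in the barrier, and that cleaving a strong amide link with the new bonds only partly made would add to that price. The forecaster guessed a definite height for the barrier from the complex. It judged the transition state to be central, since one bond should be largely made and the other under way while the amide bond should still be intact.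

We turn to the calculation and begin with geometry. Take the carbon-carbon bond that has to form. The path ends with C3-C8 at 1.53 Å at the product end of the path, and the optimised saddle point has C3-C8 at 2.23 Å at the transition state. The forecast of 2.15 Å for C3-C8 was 0.08 Å too short, which counts as a hit. The new carbon-nitrogen bond comes next on our board. Its final value is N2-C7 at 1.38 Å at the product end of the path, and the saddle point has N2-C7 at 1.52 Å at the transition state. The forecast of 1.75 Å for N2-C7 was 0.23 Å too long. For the bond that has to break, the path opens with N2-C8 at 1.37 Å at the reactant end of the path, and the saddle point has N2-C8 at 1.65 Å at the transition state.

How far has each bond come? We need a measure for that question, and here is ours: bond orders are Wiberg bond orders in the IAO basis and charges are IAO charges, at B3LYP-D3(BJ)/def2-SVP. The saddle point carries a bond order of 0.33 for C3-C8 at the transition state, a bond order of 0.83 for N2-C7 and a bond order of 0.67 for N2-C8. Around C7 we also find a bond order of 1.26 for C3-C7 and a bond order of 1.77 for C7-N9. As progress, C3-C8 stands at 35% of its change in bond order, N2-C7 stands at 71% of its change in bond order, and N2-C8 stands at 44% of its change in bond order. Contrary to the guess that the amide bond would still be intact, N2-C8 is already partly broken. On average the three forming and breaking bonds stand at 50% of their change in bond order. Comparing the two new bonds, at the transition state, N2-C7 is further along than C3-C8. On the overall look of the saddle point, the blind forecast that the transition state would be central holds: the transition state is central.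

What about the electrons? In the charge ledger, partner A has given up 0.20 e of charge at the transition state, and partner B has taken up 0.20 e of charge at the transition state. For the attacking nitrogen we write down -0.24 e on N2 at the reactant end of the path and -0.08 e on N2 at the transition state. On the orbital side, the gap from the HOMO of partner A to the LUMO of partner B at B3LYP-D3(BJ)/def2-SVP, 6.9 eV, is larger than the gap from the HOMO of partner B to the LUMO of partner A at B3LYP-D3(BJ)/def2-SVP, 5.3 eV.

Now the energies. Energies are given in electronic energy at ωB97M-V/def2-TZVP//B3LYP-D3(BJ)/def2-SVP in the gas phase, unless something else is named, and a barrier is counted from the complex of the two partners. Across the whole step the calculation reports a reaction energy of -19.4 kcal/mol in electronic energy between the minima at the two ends of the path at ωB97M-V/def2-TZVP//B3LYP-D3(BJ)/def2-SVP in the gas phase. The bill for reshaping the molecules opens with 31.1 kcal/mol of electronic energy to distort partner A into its transition-state shape at B3LYP-D3(BJ)/def2-SVP in the gas phase. It continues with 48.8 kcal/mol of electronic energy to distort partner B into its transition-state shape at B3LYP-D3(BJ)/def2-SVP in the gas phase. Against these entries we set an electronic interaction energy of -45.8 kcal/mol between the two distorted partners at the transition state at B3LYP-D3(BJ)/def2-SVP in the gas phase. From the separated molecules the climb comes out as a barrier of 34.0 kcal/mol in electronic energy above the separated molecules at B3LYP-D3(BJ)/def2-SVP in the gas phase. Starting from the complex, the step has a barrier of 43.2 kcal/mol in electronic energy above the complex of the two partners at ωB97M-V/def2-TZVP//B3LYP-D3(BJ)/def2-SVP in the gas phase. The blind forecast of 38.0 kcal/mol for the barrier in electronic energy above the complex of the two partners at ωB97M-V/def2-TZVP//B3LYP-D3(BJ)/def2-SVP in the gas phase was 5.2 kcal/mol too low.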